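Question: for the step `O=C(C)/C=C/C1=C[C@H]2[C@@H](OC([C:9]2=[CH2:2])=O)CC[C@@H]1C.F[C:1](F)F>>[C@H]12[C@@H]([C:9]([CH2:2][C:1](F)(F)F)C(=O)O1)C=C(/C=C/C(C)=O)[C@@H](C)CC2`, which bonds change, what does the transition state look like, and what is the barrier?

Answer: C2 is a methylene carbon, carrying two hydrogens and double-bonded to C9. C9 carries the carbonyl carbon of a cyclic ester and a ring methine carbon. That methine carbon is bonded to a carbon of a ring alkene, and the alkene carries a side chain with another double bond and a ketone. C1 is the radical carbon and carries three fluorine atoms. The step is an addition of a carbon radical to the methylene end of an alkene that bears a carbonyl group. As drawn, one new bond appears and no bond breaks: C2-C1 forms. C2-C9 turns into a single bond, and in the product C9 is the radical carbon.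

Three questions remain open. How long is C2-C1 at the transition state? How much has C2-C9 stretched there? What is the barrier, and where does the step end?

At the transition state the calculation shows C2-C1 of length 2.47 Å in the transition state, and the product has a C2-C1 length of 1.52 Å at the product end of the path. For the alkene bond, the three structures show a C2-C9 distance of 1.32 Å at the start of the path, a C2-C9 distance of 1.34 Å in the transition structure and a C2-C9 distance of 1.48 Å at the end of the path.

Energies now: barriers count from the partners' complex, in gas-phase free energy (Grimme's treatment of low modes, at 298 K and 1 atm). Energies and coordinates stem from the neural network potential OrbMol v2. The addition of C1 to C2 has a barrier of 2.6 kcal/mol. The step comes with a reaction energy that comes to -37.3 kcal/mol between the two end minima. A single arrangement and conformer of the partners was followed, and a lower one may exist. The potential was built to copy ωB97M-V in def2-TZVPD.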